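You begin with the bonds that have to be made and broken, and the drawing names them: `C[C:3]#[C:8]C.C[B:1](C)[Br:9]>>C/[C:3](=[C:8](\C)[Br:9])[B:1](C)C`. The step drawn here, read from left to right, is a haloboration of an alkyne, boron and the halogen adding to one side over four centres. Which bonds are new, then? On the product side C3-B1 and C8-Br9 are new, and B1-Br9, the one bond that is gone, stands on the reactant side alone. What are the molecules? The reactant side holds two: the alkyne, a chain of four carbons with C3 and C8 as its two inner atoms, each bearing a methyl group, and the boron bromide, in which B1 carries two methyl groups beside Br9. The product side holds one: an alkene in which C3 bears the boron with its two methyl groups and C8 bears the bromine. C3-C8 is drawn triple on the left and double on the right. How do the groups stand across that double bond? B1 and Br9 are drawn cis to each other, and the two methyl groups on C3 and C8 are drawn cis as well. Throughout this class two molecules become one; both reaction energies are differences between the separate, relaxed molecules of the two sides, product side less reactant side; the geometries, the harmonic frequencies and the energies all come from one level, B3LYP-D3(BJ)/def2-SVP in the gas phase. A correction of +2.2 kcal/mol leads from this step's reaction energy of -12.4 kcal/mol in electronic energy to -10.2 kcal/mol with zero-point energy. Zero-point energy is what vibrations hold even at absolute zero; two molecules end as one, so free motion has turned into further vibrations, and the product side holds more zero-point energy. Whatever the class, over 22,029 computed steps in which two molecules become one, the largest with 28 non-hydrogen atoms, +4.5 kcal/mol is the median correction, and from +3.4 kcal/mol to +5.6 kcal/mol lie four in five; so a step of no known class is estimated by its electronic reaction energy plus 4.5 kcal/mol, with 1.1 kcal/mol as the margin. That count is mostly of cycloadditions, though, and a whole class of any kind can lie outside its margin. For the 62 steps counted in this class alone the correction has a median of +2.7 kcal/mol and spans +2.4 kcal/mol to +3.1 kcal/mol in four cases of five; the step told here stands under that range. The finer rule puts the reaction energy with zero-point energy of a further step of the class at its electronic reaction energy plus 2.7 kcal/mol, margin 0.4 kcal/mol, as far as that range reaches from the median; such a margin covers the correction alone and says nothing of how accurate either reaction energy is. Worked on this step, the rule by the count of molecules gives -7.9 kcal/mol; computed: -10.2 kcal/mol; 2.3 kcal/mol apart, outside the count's margin of 1.1 kcal/mol. With the class known, -12.4 kcal/mol plus 2.7 kcal/mol comes to -9.7 kcal/mol, which leaves 0.5 kcal/mol to the computed -10.2 kcal/mol, outside the class's margin of 0.4 kcal/mol; the nearer estimate is the class's.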